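`C[Si:7](C)(C)[CH2:4][C:6](C1CC1)=[O:2]>>C[Si:7](C)(C)[O:2][C:6](C1CC1)=[CH2:4]`

`CC(=O)[C:6](=[O:2])[CH2:4][Si:7](C)(C)C>>CC(=O)[C:6]([O:2][Si:7](C)(C)C)=[CH2:4]`

The pair shown is made of two reactions of a single class: from left to right as drawn, a 1,3-shift of a silyl group from carbon to oxygen each time.

One group separates the two reactions: the cyclopropyl member has a cyclopropyl ring on C6, and the acetyl member has an acetyl group there. The left-hand side of each reaction is a ketone. C6 is its carbonyl carbon, doubly bonded to O2, and the neighbouring C4 is a methylene carbon carrying the trimethylsilyl group through Si7. In the acetyl member, this left-hand side is a diketone, with its two carbonyl carbons directly joined. The right-hand side of each reaction is a silyl enol ether, with the trimethylsilyl group on O2 and C4 as a terminal methylene end. For both members, the right-hand side has the new Si7-O2 bond, and the Si7-C4 bond is gone. C4-C6 rises to a double bond, and C6-O2 drops to a single bond. On both sides of each reaction, the varied group is bonded directly to C6, an atom whose bonds change. C4 and O2 are the other two atoms bonded to C6, and Si7 stands two bonds from C6.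

Lower means further towards the negative; at 1.0 kcal/mol or less apart, two reaction energies are too close to call; either member's reaction energy is a difference between the reactant and the product, each at its lowest located minimum: right-hand side less left-hand side; the reaction energies compared come from the single level B3LYP-D3(BJ)/def2-SVP, for the gas phase; reactants and products keep the structures optimised at B3LYP-D3(BJ)/def2-SVP, where their harmonic frequencies are computed as well; the conditions behind a free energy are an ideal gas at 1 atm for each molecule, and 298.15 K.

In electronic energy the reaction energy of the cyclopropyl member is -5.8 kcal/mol and that of the acetyl member -11.4 kcal/mol; the acetyl member's reaction energy is the lower of the two, by 5.6 kcal/mol.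

In free energy the cyclopropyl member shows a reaction energy of -6.1 kcal/mol, the acetyl member one of -10.8 kcal/mol: the acetyl member is lower in reaction energy by 4.7 kcal/mol.

The difference, the acetyl member's reaction energy less the cyclopropyl member's, is itself a reaction energy: that of a formal exchange, the acetyl member's reaction run forwards and the cyclopropyl member's run backwards.

The cyclopropyl member's reaction energy shifts by -0.3 kcal/mol between electronic energy and free energy; the acetyl member's shifts by +0.6 kcal/mol; the difference between the two changes by 0.9 kcal/mol, from -5.6 kcal/mol to -4.7 kcal/mol.

In this class, where 196 pairs of 185 reactions are counted, signs aside, the median is 0.5 kcal/mol for a reaction energy's shift and 0.6 kcal/mol for a difference's change, and 1.2 kcal/mol bounds the change in eight pairs out of ten; for the 145 pairs that can be ranked in electronic energy, the ranking in free energy is the same in 136, reversed in none and too close to call in 9; this pair was itself counted.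

In the case of one more pair from this class, carry the difference in electronic energy over unchanged; eight times out of ten the difference in free energy lies within 1.2 kcal/mol of that; the lower member stays the lower in 136 of 145 pairs that can be ranked; for a single reaction energy the median shift, 0.5 kcal/mol, is not above the 0.6 kcal/mol by which a difference changes; whether the harmonic treatment is right in itself, these counts do not say.

This pair's own difference changes by 0.9 kcal/mol between the two settings, within the rule's 1.2 kcal/mol; in electronic energy as in free energy, the lower reaction energy belongs to the acetyl member.

How often such an estimate holds was counted on some computed cases of the class; for further cases it may hold less often.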